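Let's begin with what the forecaster could see, and what it could not. It had the structures, the bonds that change, the level, the medium and the question. It had no calculated length, no energy and no charge. On the board you have `C[N+:7](=[CH2:5])[N-:8]C(=O)C(F)(F)F.Clc1cccc([C:1]#[CH:6])c1>>C[N:7]1[CH2:5][CH:6]=[C:1](c2cccc(Cl)c2)[N:8]1C(=O)C(F)(F)F`. Read the drawing with me. Two bonds form, C5-C6 and N8-C1, while C5-N7 drops to a single bond and C6-C1 drops from a triple to a double bond. The product on the right holds a ring of five atoms. A trifluoroacetyl group stands on N8, a methyl group on N7 and the chlorophenyl ring on C1. As drawn, from left to right, this step is a 1,3-dipolar cycloaddition of an azomethine imine to an alkyne. Partner A is `[CH2:5]=[N+:7](C)[N-:8]C(=O)C(F)(F)F`, which bears C5, N7 and N8, and partner B is `[CH:6]#[C:1]c1cccc(Cl)c1`, which bears C1 and C6.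

What can you reason from that much? From the structures one would expect the trifluoroacetyl group to make C5 strongly electrophilic and N8 a weaker nucleophile. The forecaster also expected the terminal carbon C6 to carry the larger share of the occupied frontier orbital. It concluded that C5 should attack C6, and that the contact between N8 and C1 should stay long. The forecaster reasoned that frontier overlap between the two partners should be good, and that this should help the barrier. It argued that trading two pi bonds for two sigma bonds should release plenty of energy, and that the transition state should therefore come early.

Now you can open the calculation. Take the new carbon-carbon bond. The path ends with C5-C6 measuring 1.51 Å at the product end of the path, and the optimised saddle point has C5-C6 measuring 2.08 Å at the transition state. The forecast of 2.20 Å for C5-C6 turned out 0.12 Å too long, which counts as a hit. And the bond on the other side of the ring? Its path ends with N8-C1 measuring 1.43 Å at the product end of the path, and the same saddle point has N8-C1 measuring 2.68 Å at the transition state. The forecast of 2.60 Å for N8-C1 turned out 0.08 Å too short, which counts as a hit.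

Lengths alone will not carry you further, so you need a second measure: by bond order is meant the Wiberg bond order in the IAO basis, by charge the IAO charge, at B3LYP-D3(BJ)/def2-SVP. How far have the bonds come, then? The saddle point carries a C5-C6 bond order of 0.38 at the transition state and an N8-C1 bond order of 0.12. At the same saddle point the two multiple bonds show a C5-N7 bond order of 1.41 and a C6-C1 bond order of 2.48. Put on a common scale, C5-C6 stands at 37% of its change in bond order, and N8-C1 stands at 12% of its change in bond order. The two forming bonds have made 25% of their change in bond order on average. The blind forecast that the transition state would be early holds: this is an early transition state.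

That leaves the energies, so let me fix the convention: here the level is B3LYP-D3(BJ)/def2-TZVP//B3LYP-D3(BJ)/def2-SVP in the gas phase, energies are told in electronic energy and a barrier is measured from the separated molecules, save where something else is named. Across the whole step the calculation has a reaction energy of -50.5 kcal/mol between the separate, relaxed molecules of the two sides, in electronic energy at B3LYP-D3(BJ)/def2-TZVP//B3LYP-D3(BJ)/def2-SVP in the gas phase. And what does it cost to reach the saddle point? Split the climb into its parts, distortion of each partner and then the contact between them. The bill opens with 13.1 kcal/mol of electronic energy to distort partner A into its transition-state shape at B3LYP-D3(BJ)/def2-SVP in the gas phase. Partner B comes next, with 7.9 kcal/mol of electronic energy to distort partner B into its transition-state shape at B3LYP-D3(BJ)/def2-SVP in the gas phase. Once the two distorted partners meet, the calculation has an electronic interaction energy of -16.4 kcal/mol between the two distorted partners at the transition state at B3LYP-D3(BJ)/def2-SVP in the gas phase. The 13.1 kcal/mol of electronic energy to distort partner A, the 7.9 kcal/mol of electronic energy to distort partner B and the electronic interaction energy of -16.4 kcal/mol between them add up to the barrier of 4.6 kcal/mol in electronic energy above the separated molecules at B3LYP-D3(BJ)/def2-SVP in the gas phase. The final number on the board is a barrier that comes to 9.1 kcal/mol above the separated molecules, in electronic energy at B3LYP-D3(BJ)/def2-TZVP//B3LYP-D3(BJ)/def2-SVP in the gas phase. The blind forecast of 16.0 kcal/mol for the barrier in electronic energy above the separated molecules at B3LYP-D3(BJ)/def2-TZVP//B3LYP-D3(BJ)/def2-SVP in the gas phase turned out 6.9 kcal/mol too high.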